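For the step `CC(C)(C)[N+:6](=[CH2:1])[O-:5].FC[C:8]#[CH:4]>>CC(C)(C)[N:6]1[CH2:1][C:8](CF)=[CH:4][O:5]1`, what does each level of theory give for the barrier and the reaction energy on the structures optimised at B3LYP-D3(BJ)/def2-SVP?

The ring in which the bonds change holds five atoms at the saddle point: C1, N6, O5, C4 and C8. Three of them, C1, N6 and O5, come from the nitrone `[CH2:1]=[N+:6]([O-:5])C(C)(C)C`, and two of them, C8 and C4, come from the alkyne `[CH:4]#[C:8]CF`. As drawn, from left to right, this step is a 1,3-dipolar cycloaddition of a nitrone to an alkyne. Two bonds form, C1-C8 and O5-C4. C1-N6 drops to a single bond, and C8-C4 drops to a double bond. The product `CC(C)(C)[N:6]1[CH2:1][C:8](CF)=[CH:4][O:5]1` is a five-membered ring that carries the fluoromethyl group on C8 and the tert-butyl group on N6.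

The saddle point and the minima on both sides were optimised at B3LYP-D3(BJ)/def2-SVP, and every other level in this answer is a single point on those structures. How high is the barrier at the level of the optimisation? What is the reaction energy there? What does each single point give for these two quantities, and what shift does it bring?

The level is B3LYP-D3(BJ)/def2-SVP in the gas phase, the energies are given in electronic energy and a barrier is counted from the separated molecules, unless something else is named. For this saddle point the calculation finds a barrier that comes to 4.8 kcal/mol in electronic energy above the separated molecules at B3LYP-D3(BJ)/def2-SVP in the gas phase. The two sides of the step are separated by a reaction energy that comes to -52.3 kcal/mol in electronic energy between the separate, relaxed molecules of the two sides at B3LYP-D3(BJ)/def2-SVP in the gas phase.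

Now the dispersion term is left out, with the basis set kept. That single point yields a barrier that comes to 12.0 kcal/mol in electronic energy above the separated molecules at B3LYP/def2-SVP//B3LYP-D3(BJ)/def2-SVP in the gas phase. Beside it stands a reaction energy that comes to -46.1 kcal/mol in electronic energy between the separate, relaxed molecules of the two sides at B3LYP/def2-SVP//B3LYP-D3(BJ)/def2-SVP in the gas phase. At B3LYP-D3(BJ)/def2-SVP, in electronic energy, the D3(BJ) dispersion term lowers the barrier, counted from the separated molecules, by 7.2 kcal/mol.

The next change concerns the basis set, with the dispersion term back in place. This single point brings a barrier that comes to 10.6 kcal/mol in electronic energy above the separated molecules at B3LYP-D3(BJ)/def2-TZVP//B3LYP-D3(BJ)/def2-SVP in the gas phase. For the whole step it brings a reaction energy that comes to -45.3 kcal/mol in electronic energy between the separate, relaxed molecules of the two sides at B3LYP-D3(BJ)/def2-TZVP//B3LYP-D3(BJ)/def2-SVP in the gas phase. In electronic energy in the gas phase, the change from B3LYP-D3(BJ)/def2-SVP to B3LYP-D3(BJ)/def2-TZVP//B3LYP-D3(BJ)/def2-SVP raises the barrier, counted from the separated molecules, by 5.8 kcal/mol.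

Two further levels remain, and each has a functional of its own. Take M06-2X/def2-TZVP next, which gives a barrier that comes to 11.5 kcal/mol in electronic energy above the separated molecules at M06-2X/def2-TZVP//B3LYP-D3(BJ)/def2-SVP in the gas phase. The step as a whole then stands at a reaction energy that comes to -50.2 kcal/mol in electronic energy between the separate, relaxed molecules of the two sides at M06-2X/def2-TZVP//B3LYP-D3(BJ)/def2-SVP in the gas phase. In electronic energy in the gas phase, the change from B3LYP-D3(BJ)/def2-SVP to M06-2X/def2-TZVP//B3LYP-D3(BJ)/def2-SVP raises the barrier, counted from the separated molecules, by 6.7 kcal/mol.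

The remaining level is ωB97M-V/def2-TZVP, and its single point yields a barrier that comes to 10.6 kcal/mol in electronic energy above the separated molecules at ωB97M-V/def2-TZVP//B3LYP-D3(BJ)/def2-SVP in the gas phase. For the two sides of the step it yields a reaction energy that comes to -52.5 kcal/mol in electronic energy between the separate, relaxed molecules of the two sides at ωB97M-V/def2-TZVP//B3LYP-D3(BJ)/def2-SVP in the gas phase. In electronic energy in the gas phase, the change from B3LYP-D3(BJ)/def2-SVP to ωB97M-V/def2-TZVP//B3LYP-D3(BJ)/def2-SVP raises the barrier, counted from the separated molecules, by 5.8 kcal/mol.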